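`COC(=O)[C:2](C)=[N+:1]=[N-:6].C[C:5]#[C:8]c1ccccn1`

What is the barrier of this step, and on what does the quoted number depend? In the diazo compound, C2 carries a methyl group and an ester group and is double-bonded to N1, which is joined to the terminal N6. In the alkyne, C5 carries a methyl group and C8 carries a pyridine ring, bonded through the ring carbon next to the nitrogen. The step as drawn is `COC(=O)[C:2](C)=[N+:1]=[N-:6].C[C:5]#[C:8]c1ccccn1>>COC(=O)[C@@:2]1(C)[N:1]=[N:6][C:5](C)=[C:8]1c1ccccn1`. As drawn, from left to right, this step is a 1,3-dipolar cycloaddition of a diazo compound to an alkyne. C2-C8 forms and N6-C5 forms, which closes a ring of five atoms, and C2-N1 drops to a single bond and C5-C8 to a double bond.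

The forecaster reasoned that the ester group on C2 would make the diazo carbon a sluggish nucleophile toward an alkyne of limited activation. It expected each new bond at a fully substituted carbon to add to the barrier. The forecaster judged that the s-trans arrangement of the ester should keep it conjugated with C2 and that the barrier should see no strong lowering. For the overall energy change, the forecaster reasoned that two new sigma bonds and a ring should repay the lost pi bonds of the alkyne and the diazo group. It expected the saturated C2 to hold that release back.

Now for numbers: energies are given in electronic energy at ωB97M-V/def2-TZVP//B3LYP-D3(BJ)/def2-SVP in the gas phase and a barrier is counted from the separated molecules, unless something else is named. The calculation gives a barrier of 16.9 kcal/mol above the separated molecules, in electronic energy at ωB97M-V/def2-TZVP//B3LYP-D3(BJ)/def2-SVP in the gas phase. The blind forecast of 22.0 kcal/mol for the barrier in electronic energy above the separated molecules at ωB97M-V/def2-TZVP//B3LYP-D3(BJ)/def2-SVP in the gas phase was 5.1 kcal/mol too high.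

The second zero is the complex at the reactant end of the path, and there the optimised structures yield a barrier of 24.7 kcal/mol above the complex of the two partners, in electronic energy at ωB97M-V/def2-TZVP//B3LYP-D3(BJ)/def2-SVP in the gas phase. Counted from the complex of the two partners the barrier in electronic energy at B3LYP-D3(BJ)/def2-SVP in the gas phase is 11.0 kcal/mol higher than counted from the separated molecules. The depth of the complex is no sharp number here: in a double-zeta basis close partners borrow each other's basis functions, and that lowers both the complex and the transition state by a few kcal/mol against the separated molecules.

Next comes the level of theory, on unchanged geometries. Side by side, with the saddle point and the minima on both sides kept as optimised at B3LYP-D3(BJ)/def2-SVP, the barrier in electronic energy above the separated molecules in the gas phase comes to 12.2 kcal/mol at B3LYP-D3(BJ)/def2-SVP, 11.3 kcal/mol at B3LYP-D3(BJ)/6-31G(d), 11.9 kcal/mol at PBE0-D3(BJ)/def2-SVP, 17.8 kcal/mol at ωB97X-D/6-311+G(d,p) and 16.9 kcal/mol at ωB97M-V/def2-TZVP. Taking each against the level of the geometry, in electronic energy in the gas phase, the change from B3LYP-D3(BJ)/def2-SVP to B3LYP-D3(BJ)/6-31G(d)//B3LYP-D3(BJ)/def2-SVP moves the barrier, counted from the separated molecules, by 0.9 kcal/mol: the two values count as about the same. Likewise, in electronic energy in the gas phase, the change from B3LYP-D3(BJ)/def2-SVP to PBE0-D3(BJ)/def2-SVP//B3LYP-D3(BJ)/def2-SVP moves the barrier, counted from the separated molecules, by 0.3 kcal/mol: the two values count as about the same. For the third functional, in electronic energy in the gas phase, the change from B3LYP-D3(BJ)/def2-SVP to ωB97X-D/6-311+G(d,p)//B3LYP-D3(BJ)/def2-SVP raises the barrier, counted from the separated molecules, by 5.6 kcal/mol.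

Last comes the surrounding medium. The barrier, counted from the separated molecules, rises by 2.6 kcal/mol on the way from the gas phase into a conductor-like polarizable continuum model of acetonitrile, at B3LYP-D3(BJ)/def2-SVP, in electronic energy, and the barrier, counted from the separated molecules, rises by 2.6 kcal/mol on the way from the gas phase into the SMD (solvation model based on density) continuum model of acetonitrile, at B3LYP-D3(BJ)/def2-SVP, in electronic energy. With the second solvent, the barrier, counted from the separated molecules, rises by 1.4 kcal/mol on the way from the gas phase into a conductor-like polarizable continuum model of toluene, at B3LYP-D3(BJ)/def2-SVP, in electronic energy, and the barrier, counted from the separated molecules, rises by 1.9 kcal/mol on the way from the gas phase into the SMD (solvation model based on density) continuum model of toluene, at B3LYP-D3(BJ)/def2-SVP, in electronic energy.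

The path leads to the ring product. The step has a reaction energy that comes to -45.2 kcal/mol between the minima at the two ends of the path, in electronic energy at ωB97M-V/def2-TZVP//B3LYP-D3(BJ)/def2-SVP in the gas phase. Beside it stands a reaction energy that comes to -39.2 kcal/mol between the minima at the two ends of the path, in electronic energy at B3LYP-D3(BJ)/def2-SVP in the gas phase. The final entry is a reaction energy that comes to -53.0 kcal/mol between the separate, relaxed molecules of the two sides, in electronic energy at ωB97M-V/def2-TZVP//B3LYP-D3(BJ)/def2-SVP in the gas phase. The blind forecast of -40.0 kcal/mol for the reaction energy in electronic energy between the separate, relaxed molecules of the two sides at ωB97M-V/def2-TZVP//B3LYP-D3(BJ)/def2-SVP in the gas phase was 13.0 kcal/mol too high.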